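The bonds to be made and broken are read from `Oc1n[c:6]([NH2:4])[n:8][nH]1>>O[c+]1[n-][c+:6]([NH-:4])[nH:8][nH]1`: N8-H4 forms and N4-H4 breaks. A hydrogen-nitrogen bond forms and a hydrogen-nitrogen bond breaks: this pattern the step shares with the other members of its class, steps that start from one molecule, all from two public data sets, all recomputed alike. Of a structure only the changing bonds, and which of them have an atom in common, decide on membership; 10 non-hydrogen atoms is the largest member's size. The reactant is a neutral five-membered ring of two carbons and three nitrogens. C6 is one ring carbon; it carries the amino group through N4 and has N8 as a ring neighbour, with an unlabelled ring nitrogen on its other side. N4 bears two hydrogens, and H4 is one of them. N8 bears no hydrogen; its second ring neighbour is a nitrogen that does bear one. That nitrogen is bonded to the other ring carbon, which carries a hydroxyl group and is joined to C6 through the unlabelled nitrogen. At the saddle point the reacting atoms H4, N4, C6 and N8 form a ring of four atoms. The product is drawn with separated charges: N8 now bears the former H4, and the two adjacent ring nitrogens each carry a hydrogen; N4 bears one hydrogen and a formal negative charge; C6 has a formal positive charge. The drawing also places a formal positive charge on the hydroxyl-bearing carbon and a formal negative charge on the unlabelled nitrogen. On geometries from B3LYP-D3(BJ)/def2-SVP throughout: electronic energies in the gas phase, with barriers from the minimum at the reactant end of the path. This step's barrier is 66.7 kcal/mol at M06-2X/def2-TZVP and 65.9 kcal/mol at ωB97M-V/def2-TZVP: it moves by -0.8 kcal/mol. Among the 75 steps of its class computed alike the median move is -0.1 kcal/mol; between -0.5 kcal/mol and +0.3 kcal/mol lie eight of ten: this step lies under the lower end of that span. A small median move, -0.1 kcal/mol: the allowance is what to mind; for a next step computed alike expect the barrier at ωB97M-V/def2-TZVP within 0.4 kcal/mol of its barrier at M06-2X/def2-TZVP plus the class's median: the sum lay that near in eight of ten or more of the steps counted. Two distances for this step: 0.8 kcal/mol between its barriers at M06-2X/def2-TZVP and at ωB97M-V/def2-TZVP as they stand, 0.7 kcal/mol once the median is added (66.6 kcal/mol): the latter is outside the allowance. This step is itself among the 75 steps counted.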